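Start with what is drawn, class: `CC[c:1]1o[cH:6][cH:3][cH:5]1.Fc1cc(F)cc([CH:8]=[O:7])c1>>CC[C@@:1]12O[C@@H:6]([CH:3]=[CH:5]1)[C@@H:8](c1cc(F)cc(F)c1)[O:7]2`. On the left you have a five-membered ring with one oxygen in it, and C1 and C6 are the two ring carbons joined to that oxygen. C1 carries the ethyl group, and C6 carries a hydrogen. The other molecule is an aldehyde: C8 bears a hydrogen and a phenyl ring with two fluorines, and O7 is its carbonyl oxygen. Which bonds must change? C6-C8 forms, and C1-O7 forms. C8-O7 drops to a single bond, C3-C5 rises to a double bond, and C6-C3 and C5-C1 each drop to a single bond. At the transition state the reacting atoms form a ring of six atoms, endo in shape.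

As drawn, from left to right, this step is a hetero-Diels-Alder reaction of a diene with a heterodienophile.

What might all this cost? The forecaster reasoned that the step would trade a strong carbonyl pi bond and the stabilised five-membered ring for two new sigma bonds in a bridged framework. It concluded that this would give back little, and that the step should end uphill in electronic energy. For the barrier, the forecaster argued that the transition state must disrupt the ring and the carbonyl pi bond at once, and that the frontier orbital match would be weak in the absence of an acid.

So how high is it? The setting, unless another is named: electronic energy, ωB97M-V/def2-TZVP//B3LYP-D3(BJ)/def2-SVP, the gas phase, with a barrier measured from the separated molecules. The calculation places the saddle point at a barrier of 19.8 kcal/mol at ωB97M-V/def2-TZVP//B3LYP-D3(BJ)/def2-SVP in the gas phase, in electronic energy, above the separated molecules. The blind forecast of 33.0 kcal/mol for the barrier in electronic energy above the separated molecules at ωB97M-V/def2-TZVP//B3LYP-D3(BJ)/def2-SVP in the gas phase came out 13.2 kcal/mol too high.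

Now walk through the kinds of energy. The first stop on the way is a barrier of 21.0 kcal/mol at ωB97M-V/def2-TZVP//B3LYP-D3(BJ)/def2-SVP in the gas phase, in electronic energy with zero-point energy, above the separated molecules. The enthalpy of activation is the difference in enthalpy between the saddle point and the starting molecules: electronic energy with zero-point energy, thermal energy and the pressure-volume term included at both ends. In those terms you get a barrier of 20.4 kcal/mol at ωB97M-V/def2-TZVP//B3LYP-D3(BJ)/def2-SVP in the gas phase, in enthalpy, above the separated molecules. Next comes a barrier of 34.4 kcal/mol at ωB97M-V/def2-TZVP//B3LYP-D3(BJ)/def2-SVP in the gas phase, in free energy (harmonic, 1 atm), above the separated molecules. Beside it stands a barrier of 35.5 kcal/mol at ωB97M-V/def2-TZVP//B3LYP-D3(BJ)/def2-SVP in the gas phase, in free energy (low modes after Grimme, 1 atm), above the separated molecules. Change the standard state and you find a barrier of 32.5 kcal/mol at ωB97M-V/def2-TZVP//B3LYP-D3(BJ)/def2-SVP in the gas phase, in free energy (harmonic, 1 M), above the separated molecules. Its partner is a barrier of 33.6 kcal/mol at ωB97M-V/def2-TZVP//B3LYP-D3(BJ)/def2-SVP in the gas phase, in free energy (low modes after Grimme, 1 M), above the separated molecules.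

From where do you count? Every barrier so far starts from the separated molecules. The two partners also form a complex at the start of the path. Starting there, you meet a barrier of 26.7 kcal/mol at ωB97M-V/def2-TZVP//B3LYP-D3(BJ)/def2-SVP in the gas phase, in electronic energy, above the complex of the two partners. The free-energy count from that complex comes to a barrier of 29.7 kcal/mol at ωB97M-V/def2-TZVP//B3LYP-D3(BJ)/def2-SVP in the gas phase, in free energy (harmonic, 1 M), above the complex of the two partners.

Where does the step lead? The path shows a 7.0 kcal/mol reaction energy at ωB97M-V/def2-TZVP//B3LYP-D3(BJ)/def2-SVP in the gas phase, in electronic energy, between the minima at the two ends of the path. The geometry method has a 14.5 kcal/mol reaction energy at B3LYP-D3(BJ)/def2-SVP in the gas phase, in electronic energy, between the minima at the two ends of the path. The two sides carry a 0.0 kcal/mol reaction energy at ωB97M-V/def2-TZVP//B3LYP-D3(BJ)/def2-SVP in the gas phase, in electronic energy, between the separate, relaxed molecules of the two sides. The blind forecast of 7.0 kcal/mol for the reaction energy in electronic energy between the separate, relaxed molecules of the two sides at ωB97M-V/def2-TZVP//B3LYP-D3(BJ)/def2-SVP in the gas phase came out 7.0 kcal/mol too high.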